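`[CH:9]1([NH:5]S(c2c3c(c(cc2)NC(=O)c2ccccc2C)cccc3)(=O)=O)[CH2:1][CH2:8][N:2]([C:6]([NH2:7])=O)[CH2:3][CH2:4]1`

A benzene ring bearing a methyl group is joined through an amide to a naphthalene, and the naphthalene ring that holds the amide nitrogen also holds, opposite it, a sulfonyl group; that group leads through N5 to C9 of a piperidine ring, whose ring nitrogen N2 bears the urea group built on C6 and N7. The structure is `[CH:9]1([NH:5]S(c2c3c(c(cc2)NC(=O)c2ccccc2C)cccc3)(=O)=O)[CH2:1][CH2:8][N:2]([C:6]([NH2:7])=O)[CH2:3][CH2:4]1`. What happens here is a piperidine ring passing out of its chair. The moving atoms run C1, C8, N2, C3, C4 and C9 in turn, with the bond C9-C1 closing the ring, and C1, C8, C3 and C4 are methylenes. Both geometries and energies were obtained with OrbMol v2 (a neural network potential). C9 and N2 sit across the ring from each other. In the chair, N5 on C9 is axial.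

The forecaster took the methylenes as ordinary and began from the profile of a plain saturated ring of this size leaving its chair. N2, bearing the urea group, was judged almost flat through conjugation with the carbonyl at C6 and already part way toward a half-chair, with softer torsions about it, and this was expected to trim both the barrier and the end energy a little, even allowing for some strain from the partial double bond to C6 beside C3 and C8. The axial sulfonamide on C9 was seen as paying a penalty against C3, C8 and their axial hydrogens, which leaving the chair would relieve, so the start was taken as raised and both energies as falling somewhat. In the twist-boat, the forecaster reasoned, C9 and N2 would face each other across the ring with the substituent on C9 flagpole-like, and in the gas phase the hydrogen on N5 or a sulfonyl oxygen could reach toward the hydrogens on N7 or the carbonyl, stabilizing the end state further. The naphthalene and the benzene ring with its amide were set aside as remote spectators. The commitment was to a barrier a little under the plain-ring value and an end state clearly above the start, though well short of the plain ring's gap.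

The calculation followed the ring from minimum to minimum, with no bond formed or broken. A chair lies at the start and a twist-boat at the end. The total pucker of the ring moves from 0.54 Å through 0.59 Å at the top to 0.77 Å. The potential imitates ωB97M-V in def2-TZVPD. The tilt about N2-C6, counted from flat, is about 5° at the top. The zero is the first minimum, in gas-phase electronic energy. Along the path the ring crosses a barrier of 4.3 kcal/mol. The path was followed from a single starting conformer. The second minimum sits 1.2 kcal/mol above the first, and the ring leaves it over a return barrier of 3.1 kcal/mol. The forecast of 9.3 kcal/mol for the barrier turned out 5.0 kcal/mol too high. The guess for end minus start, 3.5 kcal/mol, ended up 2.3 kcal/mol too high. A chair with an axial group need not be the lower of the ring's two chairs. The opposite chair lies beyond this step and was left out.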